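`CC(C)/[CH:9]=[S+:6]/[O-:1].C/[CH:4]=[CH:3]/C=O>>CC(C)[C@@H:9]1[S:6][O:1][C@H:4](C)[C@H:3]1C=O`

`CC(C)/[CH:9]=[S+:6]/[O-:1].C/[CH:3]=[CH:4]/C>>CC(C)[C@@H:9]1[S:6][O:1][C@H:4](C)[C@H:3]1C`

Taken from left to right as drawn, the one reaction is a 1,3-dipolar cycloaddition of a sulfine (a thiocarbonyl oxide) to an alkene and so is the other.

One group separates the two members: C3 carries a formyl group in the formyl member and a methyl group in the methyl member. Each left-hand side holds two molecules. One is the same sulfine in both members, with an isopropyl group on C9, a double bond C9-S6, a positive charge on S6 and a negative charge on O1. The other is an alkene with a double bond C3-C4 and a methyl group on C4. Each right-hand side holds one neutral molecule, a five-membered ring running C9, S6, O1, C4, C3 and back to C9. Two bonds are new there: C9-C3 and O1-C4. C9-S6 drops to a single bond, and C3-C4 drops to a single bond. The formal charges on S6 and O1 are gone. The changed group stands on C3 on both sides, so it sits directly on an atom whose bonds change: on an alkene carbon on the left, on a ring carbon on the right. The new bond C9-C3 ends on that atom; O1-C4 ends on its neighbour C4.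

A difference of 1.0 kcal/mol or less is too close to call; above that, the lower reaction energy is the more negative or less positive one; only the level changes; the reaction energies stay electronic and in the gas phase; structures are not part of the comparison: reactants and products are those optimised at B3LYP-D3(BJ)/def2-SVP for both levels; both reaction energies are defined alike: the difference between the separate, relaxed molecules of the two sides, with the left-hand side subtracted.

At B3LYP-D3(BJ)/def2-SVP, -40.7 kcal/mol is computed as the reaction energy of the formyl member, -45.7 kcal/mol as that of the methyl member; the difference comes to 5.0 kcal/mol, and the lower value belongs to the methyl member.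

Taken at B3LYP-D3(BJ)/def2-TZVP, the reaction energy is -22.9 kcal/mol in the formyl member's case and -27.8 kcal/mol in the methyl member's: a difference of 4.9 kcal/mol, and the methyl member lies lower.

The methyl member's reaction energy less the formyl member's equals the energy of an exchange on paper, in which the methyl member's reaction runs forwards and the formyl member's backwards.

The step from B3LYP-D3(BJ)/def2-SVP to B3LYP-D3(BJ)/def2-TZVP changes the reaction energy of the formyl member by +17.8 kcal/mol and that of the methyl member by +17.9 kcal/mol; that takes the difference from -5.0 kcal/mol to -4.9 kcal/mol: a change of 0.1 kcal/mol.

For this class the count runs over 480 pairs, which draw on 376 reactions: the median sizes are 18.3 kcal/mol for the shift of a reaction energy and 0.6 kcal/mol for the change of a difference; in eight pairs out of ten the change stays at 1.5 kcal/mol or less; a lower member is named at B3LYP-D3(BJ)/def2-SVP in 374 pairs; at B3LYP-D3(BJ)/def2-TZVP that member stays lower in 329, gives way in 2, and the call is too close in 43; this pair is part of that count.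

On a further pair from this class, take the difference at B3LYP-D3(BJ)/def2-TZVP to be its value at B3LYP-D3(BJ)/def2-SVP: within 1.5 kcal/mol of that value eight times out of ten; the lower member stays the lower in 329 of 374 pairs that can be ranked; one reaction energy alone shifts by 18.3 kcal/mol in the median, at least double the 0.6 kcal/mol of a difference; what is measured is the change of level, not the error of either level.

This pair's own difference changes by 0.1 kcal/mol between the two settings, within the rule's 1.5 kcal/mol; and the methyl member keeps the lower reaction energy from B3LYP-D3(BJ)/def2-SVP to B3LYP-D3(BJ)/def2-TZVP.

How often such an estimate holds was counted on some computed cases of the class; for further cases it may hold less often.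

On the same geometries the more reliable ωB97M-V/def2-TZVP gives reaction energies of -33.6 kcal/mol for the formyl member and -37.9 kcal/mol for the methyl member.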